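Start with the drawing and read off what sits on the reacting atoms: `CCOC(=O)/[C:6]([CH3:1])=[CH:9]/[CH:8]=[N:2]/C>>CCOC(=O)[C:6](=[CH2:1])/[CH:9]=[CH:8]\[NH:2]C`. C1 is a methyl carbon, and it hangs on C6, which also carries the ethyl ester group. N2 carries a methyl group of its own and is double-bonded to C8. Between C8 and C6 stands C9, so the chain runs C1, C6, C9, C8, N2. H1 is one of the three hydrogens on C1. You can see what the drawing demands: H1-C1 breaks, H1-N2 forms, C1-C6 and C9-C8 each rise to a double bond, and C6-C9 and C8-N2 each drop to a single bond.

As drawn, from left to right, this step is a [1,5] sigmatropic shift of hydrogen from a methyl group, cis to the imine carbon and facing the lone pair of nitrogen, to the nitrogen of a 1-azadiene, giving a dienamine.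

What would you expect from these structures alone? The forecaster pictured the electrons moving in one concerted motion. The forecaster reasoned that carbon-to-nitrogen transfer should be somewhat easier than carbon-to-carbon transfer, because nitrogen should accept the hydrogen better. It expected the bridge of the hydrogen across the ring to cost energy all the same, and it guessed a definite barrier from these two thoughts. The forecaster expected the two ends of the path to lie close in energy, with a single cyclic transition state between them. The hydrogen should then stand midway between C1 and N2 at the saddle point, so the transition state should be central. The breaking bond and the forming bond should change in step, and the path should run in a single stage with no shoulder.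

Now walk the path with me. Unless something else is named, an energy here is an electronic energy at B3LYP-D3(BJ)/def2-SVP in the gas phase and a barrier is counted from the minimum at the reactant end of the path. Bond orders are Wiberg bond orders in the IAO basis.

Look to H1, between C1 and N2. Once 25% of the stretch of the path in which the bonds change lies behind, the electronic energy at B3LYP-D3(BJ)/def2-SVP in the gas phase has come to 16.0 kcal/mol above the minimum at the reactant end of the path; H1-N2 measures 1.66 Å (bond order 0.13), H1-C1 measures 1.13 Å (0.79).

Where does the transition state lie? The transition state comes at 46% of the stretch of the path in which the bonds change.

How high does that saddle point stand? The calculation gives a barrier of 30.0 kcal/mol at ωB97M-V/def2-TZVP//B3LYP-D3(BJ)/def2-SVP in the gas phase, in electronic energy, above the minimum at the reactant end of the path. Right beside it stands a barrier of 26.0 kcal/mol at B3LYP-D3(BJ)/def2-SVP in the gas phase, in electronic energy, above the minimum at the reactant end of the path. The blind forecast of 34.0 kcal/mol for the barrier in electronic energy above the minimum at the reactant end of the path at B3LYP-D3(BJ)/def2-SVP in the gas phase came out 8.0 kcal/mol too high.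

On the position of the saddle point, the blind forecast that the transition state would be central holds: at the transition state the two forming and breaking bonds stand, on average, at 52% of their change in bond order; under 40% counts as early and over 60% as late, so it is central; the per cent of the stretch measures something else, the place on the way.

Do the two bonds change together or one after the other? H1-N2 reaches half of its change at 46% of the stretch of the path in which the bonds change, and H1-C1 reaches half of its change at 44% of that stretch. The blind forecast that the two bonds would change together along the path is left without a verdict here.

Now look at H1 once more. Once 73% of the stretch of the path in which the bonds change lies behind, the electronic energy at B3LYP-D3(BJ)/def2-SVP in the gas phase has come to 15.3 kcal/mol above the minimum at the reactant end of the path; H1-N2 measures 1.04 Å (bond order 0.78), H1-C1 measures 1.76 Å (0.10). The path goes on beyond the point at 73% of that stretch: the energy there is still 12.6 kcal/mol above the minimum at the product end of the path. The step as a whole carries a 2.7 kcal/mol reaction energy at B3LYP-D3(BJ)/def2-SVP in the gas phase, in electronic energy, between the minima at the two ends of the path.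

And the shape of the path? The blind forecast that the path would run in one stage holds: the path runs in one stage.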